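`O=[C:2]1[CH2:7]/[C:1](=C\c2ccncc2)[O:4]1`

What becomes of the bonds C7-C2 and O4-C1 in `O=[C:2]1[CH2:7]/[C:1](=C\c2ccncc2)[O:4]1>>O=[C:2]=[O:4].C(c1ccncc1)=[C:1]=[CH2:7]`, and what does each reacting atom bear in the products?

The step drawn here, read from left to right, is a loss of carbon dioxide from a 4-alkylidene beta-lactone to an allene.

Two bonds break, C7-C2 and O4-C1, and both lie in the ring of the reactant. That ring has four members: C1, C7, C2 and O4. C2 is the carbonyl carbon of the lactone: it carries a doubly bound oxygen outside the ring and is joined to O4 and to C7. C7 is a methylene group between C2 and C1. C1 is joined to O4 and bears an exocyclic double bond to a carbon with one hydrogen, and that carbon carries a pyridine ring through the position opposite the ring nitrogen. With both bonds gone, the ring is cut into two fragments. C2-O4 rises to a double bond, and C2 now bears two doubly bound oxygens, as the carbon of carbon dioxide. C7-C1 rises to a double bond, and C1 now bears two double bonds, one to the methylene end C7 and one to the carbon that carries the pyridine ring, as the central carbon of the allene.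

The two barriers are taken from the reactant at its lowest located minimum; one level serves throughout, B3LYP-D3(BJ)/def2-SVP, for geometries and harmonic frequencies too; free energies are for an ideal gas at 1 atm, 298.15 K; in this class one molecule passes through the saddle point. Zero-point energy, thermal enthalpy and entropy all change on the way up; the first two changes, and minus the temperature times the third, make the electronic barrier a free energy of activation. A correction of -4.2 kcal/mol leads from this step's barrier of 49.8 kcal/mol in electronic energy to 45.6 kcal/mol in free energy. A lone molecule gives up neither its translation nor much of its rotation on the way up, so the entropy term stays small: -1.5 kcal/mol. Among 60 steps of this class the correction runs from -4.5 kcal/mol to -3.1 kcal/mol in four cases of five, with -3.9 kcal/mol as its median; the step told here lies inside that range. Taking 3.9 kcal/mol off the electronic barrier of each of these steps gave the one in free energy to within 0.8 kcal/mol in at least four cases in five: the margin to keep. On this step the rule predicts 45.9 kcal/mol, the calculation finds 45.6 kcal/mol, 0.3 kcal/mol away, inside the margin.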